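Look at this step with me: `O=[C:8]=[CH2:5].C[Si](C)(C)[C:6]#[CH:7]>>C[Si](C)(C)[C:6]1=[CH:7][C:8](=O)[CH2:5]1`. The forecaster's first thought was that the central carbon C8 should be the electrophilic site and should reach for an alkyne carbon ahead of C5. As drawn, from left to right, this step is a [2+2] cycloaddition of a ketene with an alkyne to a cyclobutenone. Partner A is `[CH2:5]=[C:8]=O`, which bears C5 and C8, and partner B is `[CH:7]#[C:6][Si](C)(C)C`, which bears C6 and C7.

Now read the drawing with care. C5 is the methylene end of partner A, and C8 is its carbonyl carbon. In partner B, C6 carries the trimethylsilyl group and C7 carries a hydrogen. Two bonds form, C5-C6 and C8-C7. C5-C8 drops to a single bond, and in the product C7-C6 is the double bond of the ring. The product is drawn with a four-membered ring.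

What does the silyl group do to the forecaster's picture? The forecaster reasoned that positive character would build on C6 as C8 bonded to C7. It reasoned, mistakenly, that the silyl group would stabilise that positive character very well: silicon strongly stabilises a positive charge β to it, not one on the carbon that bears it. The forecaster concluded that the group should both direct and ease the first bond formation. So C8-C7 should be considerably advanced at the transition state, while C5-C6 should stay long and only weakly interacting. The forecaster guessed a length for each of these forming bonds as well.

What about the barrier? The forecaster judged that additions of this kind would not be cheap. An alkyne was thought to be a somewhat poorer partner than an alkene. The silyl group was expected to help against that.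

And the transition state as a whole? The forecaster reasoned that one bond would be well along while the other would still be apart. The forecaster concluded that the transition state would be central.

Now for the calculation, and first its terms: unless something else is named, an energy here is an electronic energy at ωB97M-V/def2-TZVP on geometries from B3LYP-D3(BJ)/def2-SVP in the gas phase, and a barrier is counted from the complex of the two partners. Start with the two ends of the path, which are joined by a reaction energy in electronic energy between the minima at the two ends of the path at ωB97M-V/def2-TZVP//B3LYP-D3(BJ)/def2-SVP in the gas phase that comes to -26.8 kcal/mol.

How high is the climb between them? With the saddle point and the minima on both sides kept as optimised at B3LYP-D3(BJ)/def2-SVP, the barrier in electronic energy above the complex of the two partners in the gas phase comes to 25.5 kcal/mol at B3LYP-D3(BJ)/def2-SVP, 22.8 kcal/mol at PBE0-D3(BJ)/def2-TZVP, 29.7 kcal/mol at ωB97X-D/6-311+G(d,p), 30.3 kcal/mol at ωB97X-D/def2-TZVP and 31.6 kcal/mol at ωB97M-V/def2-TZVP. Taking that final figure, the blind forecast of 28.0 kcal/mol for the barrier in electronic energy above the complex of the two partners at ωB97M-V/def2-TZVP//B3LYP-D3(BJ)/def2-SVP in the gas phase came out 3.6 kcal/mol too low.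

What does the climb cost each partner? The electronic distortion energy of partner B at B3LYP-D3(BJ)/def2-SVP in the gas phase, 9.8 kcal/mol, is smaller than that of partner A, 31.7 kcal/mol. Against those costs stands an electronic interaction energy of -21.3 kcal/mol between the two distorted partners at the transition state at B3LYP-D3(BJ)/def2-SVP in the gas phase.

Now you can look at the saddle point itself. Its optimised structure has C5-C6 at 2.58 Å at the transition state. The forecast of 2.55 Å for C5-C6 came out 0.03 Å too short, which counts as a hit. The other forming bond stands with C8-C7 at 1.66 Å. The forecast of 1.85 Å for C8-C7 came out 0.19 Å too long. For comparison, the finished ring has C5-C6 at 1.54 Å at the product end of the path and C8-C7 at 1.49 Å.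

Lengths are one measure, and bonding and charge give you two others. The bond orders are of Wiberg's kind, in the IAO basis and the charges are IAO charges, at B3LYP-D3(BJ)/def2-SVP. Which frontier pairing has the narrower gap? The gap from the HOMO of partner A to the LUMO of partner B at B3LYP-D3(BJ)/def2-SVP, 7.2 eV, is larger than the gap from the HOMO of partner B to the LUMO of partner A at B3LYP-D3(BJ)/def2-SVP, 6.3 eV. And where does the charge go? Partner B has given up 0.22 e of charge at the transition state, and partner A has taken up 0.22 e of charge at the transition state.

What do the bonds themselves look like at this point? The two forming bonds carry a bond order of 0.28 for C5-C6 at the transition state and a bond order of 0.67 for C8-C7. The two bonds already present in the partners carry a bond order of 1.42 for C5-C8 and a bond order of 2.20 for C7-C6.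

How far has each forming bond come, then? C5-C6 has covered 28% of the way to its product bond order, and C8-C7 has covered 65% of the way to its product bond order. On average the two forming bonds stand at 46% of their change in bond order. The path has a single stage. The blind forecast that the transition state would be central holds: the transition state is central.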